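The question is which bonds change between which atoms in the step `COC(=O)C[N+:1](=[CH2:4])[O-:3].C[C:6]([N+](=O)[O-])=[CH2:8]>>COC(=O)C[N:1]1[CH2:4][C@@:6](C)([N+](=O)[O-])[CH2:8][O:3]1`, and what barrier the calculation finds for it.

In `[CH2:4]=[N+:1]([O-:3])CC(=O)OC` the nitrogen N1 carries the formal positive charge and has three neighbours: O3 with the formal negative charge, the methylene carbon C4 by a double bond, and a methylene group that leads on to a methyl ester. In `[CH2:8]=[C:6](C)[N+](=O)[O-]` the double bond joins C6 and C8; C6 carries a methyl group and a nitro group, and C8 is a methylene end with two hydrogens and no other substituent. As drawn, from left to right, this step is a 1,3-dipolar cycloaddition of a nitrone to an alkene.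

The nitrone contributes the three atoms O3, N1 and C4, and the alkene contributes the two atoms C6 and C8. Two bonds form: C4-C6 and O3-C8. The carbon with the methyl and nitro groups therefore bonds to the nitrone's carbon, and the methylene end bonds to the nitrone's oxygen. C4-N1 drops to a single bond, and C6-C8 drops to a single bond. N1-O3 is drawn as a single bond on both sides of the arrow.

The product `COC(=O)C[N:1]1[CH2:4][C@@:6](C)([N+](=O)[O-])[CH2:8][O:3]1` has a new ring of five atoms, running N1, C4, C6, C8, O3 and back to N1. The formal charges on N1 and O3 are gone. N1 keeps its side chain with the ester group, O3 now links N1 to C8, and C4 and C8 are ring methylene carbons. C6 bears the methyl group, the nitro group, C4 and C8, and is drawn as a stereocentre.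

Geometries from B3LYP-D3(BJ)/def2-SVP; on them electronic energies in the gas phase, barriers from the complex of the two partners. The path computed for this step runs through the exo saddle point, though the endo one is lower in energy. Counted from the separated molecules this step's barrier at B3LYP-D3(BJ)/def2-SVP is 1.3 kcal/mol: the two first bind to a complex 10.6 kcal/mol below them, and it is from that complex that the climb to the saddle point starts; so the barriers here count from it. The depth of the complex is no sharp number here: in a double-zeta basis close partners borrow each other's basis functions, and that lowers both the complex and the transition state by a few kcal/mol against the separated molecules. 11.9 kcal/mol at B3LYP-D3(BJ)/def2-SVP, 15.2 kcal/mol at B3LYP-D3(BJ)/def2-TZVP: this step's barrier moves by +3.3 kcal/mol between the two. Of its class 386 steps are computed alike: for them that move has a median of +2.5 kcal/mol, and eight of ten lie between +1.7 kcal/mol and +3.1 kcal/mol: this step lies over the upper end of that span. For a next step of this class computed alike: add the class's median to the barrier at B3LYP-D3(BJ)/def2-SVP and allow for 0.8 kcal/mol: in eight of ten or more of these steps the sum lay that near the barrier at B3LYP-D3(BJ)/def2-TZVP. On this step itself 11.9 kcal/mol with the median added gives 14.4 kcal/mol, 0.8 kcal/mol from the 15.2 kcal/mol at B3LYP-D3(BJ)/def2-TZVP: within that allowance; the allowance is the longer of the span's two sides, so a step beyond the span's nearer end can still lie within the allowance; without the median added the miss is 3.3 kcal/mol; this step is itself among the 386 steps counted.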